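`CC(=O)[C:5]#[N+:6][S-:2].C[C:8](C)=[N:1]CC#N`

Student: Which number is "the barrier" of this step, when one saddle point can be quoted in so many ways?

Tutor: Let us begin with the bonds, C5-C8 and S2-N1, the two that form in `CC(=O)[C:5]#[N+:6][S-:2].C[C:8](C)=[N:1]CC#N>>CC(=O)[C:5]1=[N:6][S:2][N:1](CC#N)[C:8]1(C)C`. C5 carries the acetyl group and is drawn triple-bonded to N6, and N6 holds S2. N6 bears the formal positive charge and S2 the formal negative one. C8 carries two methyl groups and is drawn double-bonded to N1, and N1 bears a methylene group with the cyano group on it. On the product side, C8-N1 drops to a single bond and C5-N6 is drawn double. The product carries a five-membered ring.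

As drawn, from left to right, this step is a 1,3-dipolar cycloaddition of a nitrile sulfide to an imine. This way round is computed here as a rival to the other one; whether partners of these two kinds take it in an experiment is not said here.

Three things are open for this step. How high is the saddle point? From which starting point is that height counted? And how far does the number move when the level of theory or the medium changes?

Every energy needs a convention: barriers are counted from the separated molecules; unless something else is named they are given in electronic energy, in the gas phase, at ωB97M-V/def2-TZVP//B3LYP-D3(BJ)/def2-SVP. The saddle point of this step carries a 13.3 kcal/mol barrier in electronic energy above the separated molecules at ωB97M-V/def2-TZVP//B3LYP-D3(BJ)/def2-SVP in the gas phase. That is one correct answer to your question.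

Now move the zero. Two partners can sit in a complex, a minimum at the reactant end of the path, and the count can start from that minimum. The same saddle point then carries a 22.6 kcal/mol barrier in electronic energy above the complex of the two partners at ωB97M-V/def2-TZVP//B3LYP-D3(BJ)/def2-SVP in the gas phase. How far apart do the two zeros lie? Counted from the complex of the two partners the barrier in electronic energy at B3LYP-D3(BJ)/def2-SVP in the gas phase is 12.7 kcal/mol higher than counted from the separated molecules. Keep basis-set superposition in mind: with a double-zeta basis, partners that sit close use each other's basis functions, so the complex and the saddle point both come out a few kcal/mol too low relative to the separated molecules.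

Let us return to the separated molecules as the zero and keep the structures. What does each level make of them? Keeping the structures of the saddle point and of the minima on both sides as B3LYP-D3(BJ)/def2-SVP gave them, the barrier in electronic energy above the separated molecules in the gas phase is 7.5 kcal/mol at B3LYP-D3(BJ)/def2-SVP, 12.9 kcal/mol at M06-2X/6-311+G(d,p), 11.0 kcal/mol at PBE0-D3(BJ)/def2-TZVP, 12.2 kcal/mol at ωB97X-D/def2-SVP and 13.3 kcal/mol at ωB97M-V/def2-TZVP. Each of these can also be set against the level that produced the structures. Taking them in turn, in electronic energy in the gas phase, the change from B3LYP-D3(BJ)/def2-SVP to M06-2X/6-311+G(d,p)//B3LYP-D3(BJ)/def2-SVP raises the barrier, counted from the separated molecules, by 5.4 kcal/mol. Next, in electronic energy in the gas phase, the change from B3LYP-D3(BJ)/def2-SVP to PBE0-D3(BJ)/def2-TZVP//B3LYP-D3(BJ)/def2-SVP raises the barrier, counted from the separated molecules, by 3.5 kcal/mol. Then, in electronic energy in the gas phase, the change from B3LYP-D3(BJ)/def2-SVP to ωB97X-D/def2-SVP//B3LYP-D3(BJ)/def2-SVP raises the barrier, counted from the separated molecules, by 4.7 kcal/mol.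

That leaves the surroundings: what does a continuum solvent do to the count? For one solvent, going from the gas phase to a conductor-like polarizable continuum model of acetonitrile at B3LYP-D3(BJ)/def2-SVP, in electronic energy, raises the barrier, counted from the separated molecules, by 5.0 kcal/mol. Changing the model, going from the gas phase to the SMD (solvation model based on density) continuum model of acetonitrile at B3LYP-D3(BJ)/def2-SVP, in electronic energy, raises the barrier, counted from the separated molecules, by 6.0 kcal/mol. For the other solvent, going from the gas phase to a conductor-like polarizable continuum model of toluene at B3LYP-D3(BJ)/def2-SVP, in electronic energy, raises the barrier, counted from the separated molecules, by 2.6 kcal/mol. With its second model, going from the gas phase to the SMD (solvation model based on density) continuum model of toluene at B3LYP-D3(BJ)/def2-SVP, in electronic energy, raises the barrier, counted from the separated molecules, by 4.1 kcal/mol.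

Where does the step lead? It leads to the ring on the right of the drawing. The step shows a -19.6 kcal/mol reaction energy in electronic energy between the minima at the two ends of the path at B3LYP-D3(BJ)/def2-SVP in the gas phase. It also shows a -32.3 kcal/mol reaction energy in electronic energy between the minima at the two ends of the path at ωB97M-V/def2-TZVP//B3LYP-D3(BJ)/def2-SVP in the gas phase.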